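Notes to self, read off the drawing: in `C[CH:3](C)[O:5]/[CH:4]=[N:8]/N>>C[CH:3](C)[N:8](N)[CH:4]=[O:5]` an isopropyl group sits on O5 through its methine carbon C3, C4 carries one hydrogen, and an amino group sits on N8. The steps classed with this one are steps that start from one molecule, taken from two public data sets and computed anew; they share one pattern of bonds with it: a carbon-nitrogen bond forms, a carbon-oxygen bond breaks, a carbon-oxygen single bond becomes a double bond and a carbon-nitrogen double bond becomes a single bond. In the steps of one class the same bonds change and the same ones share an atom; the members have at most 9 non-hydrogen atoms.

The reactant is an open chain: O5 links C3 to C4, and C4 is doubly bonded to N8, whose other neighbour is the amino nitrogen. C3 bears two methyl groups and one hydrogen. O5 has C3 and C4 as its only neighbours. Neither structure carries a formal charge, and reactant and product are isomers. Four atoms take part in the bond changes: C3, O5, C4 and N8. C3-O5 breaks and C3-N8 forms, so the isopropyl group is on oxygen in the reactant and on nitrogen in the product. In the same step C4-O5 rises to a double bond and C4-N8 drops to a single bond. At the saddle point these reacting atoms form a ring of four atoms. The product is a formamide with C3-N8 as its new bond: N8 now bears the isopropyl group, the amino group and C4, and C4 now bears a carbonyl oxygen, O5, and its hydrogen.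

In this class one molecule passes through the saddle point; level, geometries and harmonic frequencies: B3LYP-D3(BJ)/def2-SVP, gas phase; both barriers count from the minimum at the reactant end of the path. No vibration is ever at rest; what all of them keep at absolute zero is the zero-point energy, and its change enters the barrier. The electronic barrier of this step, 53.3 kcal/mol, becomes 50.5 kcal/mol with zero-point energy: the correction amounts to -2.8 kcal/mol. The class is counted over 46 steps: their median correction is -2.1 kcal/mol, and four in five of them fall between -3.1 kcal/mol and -1.1 kcal/mol; the step told here lies inside that range. Taking 2.1 kcal/mol off the electronic barrier of each of these steps gave the one with zero-point energy to within 1.0 kcal/mol in at least four cases in five: the margin to keep. Applied here the rule yields 51.2 kcal/mol, the calculation 50.5 kcal/mol; that leaves 0.7 kcal/mol, which is inside the margin.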